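Begin at the reactant end of the path, before any bond has started to change. The reaction as drawn, with its reacting atoms labelled, is `COC(=O)[C@:9]12C[C@](C)(CO)[C@H:4]([CH:3]=[CH:6]1)[O:8][C:7]2=O>>COC(=O)[C:9]1=[CH:6][CH:3]=[CH:4][C@@](C)(CO)C1.O=[C:7]=[O:8]`. As drawn, from left to right, this step is a retro-Diels-Alder loss of carbon dioxide from the bicyclic adduct of a 2-pyrone and an alkene.

What do you have on the left? A single molecule with two bridgehead atoms, C9 and C4, and three bridges of two atoms each running between them. One bridge holds the double bond between C6 and C3. A second bridge is the lactone unit: C7, which carries a carbonyl oxygen, joined to the ring oxygen O8. The third bridge is saturated: a methylene group on the side of C9, and on the side of C4 an unlabelled carbon that bears a methyl group and a hydroxymethyl group.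

And on the right? Two molecules. One is carbon dioxide, built from C7, O8 and the carbonyl oxygen that C7 already held. The other is a six-membered carbon ring with two double bonds, C9-C6 and C3-C4, joined by the single bond C6-C3.

Which bonds must go? Two break: C9-C7, which ties the lactone carbon to the bridgehead holding the ester group, and C4-O8, which ties the ring oxygen to the other bridgehead. No new bond joins atoms that were apart. The remaining changes are changes of order between atoms already bonded: C9-C6 rises to a double bond, C3-C4 rises to a double bond, O8-C7 rises to a double bond, and C6-C3 drops to a single bond.

What does this step bear at the reacting atoms? C9 carries the methyl ester group, attached through its carbonyl carbon, and the methylene group of the saturated bridge. C4 carries one hydrogen, and its neighbour in the saturated bridge is the carbon with the methyl and hydroxymethyl groups. C6 and C3 each carry one hydrogen. In the ring product the ester group still stands on C9, and the methyl and hydroxymethyl groups still stand on the carbon next to C4.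

Counted from the minimum at the reactant end of the path, the energies are electronic, at B3LYP-D3(BJ)/def2-SVP in the gas phase; how far a bond has come is measured by the share made of its change in Wiberg bond order from end to end of the path. 28.8 kcal/mol up to the saddle point, -14.4 kcal/mol from end to end of the path. At the saddle point C9-C7 measures 1.84 Å (bond order 0.54) and C4-O8 measures 2.13 Å (bond order 0.29). The 246 steps of its class, computed alike, have a median of 54% for how far the two breaking bonds have come at the saddle point, and eight of ten lie between 53% and 55%; here it is 54% on the mean: this step lies at that median. Up to a reaction energy of -9.5 kcal/mol, their median, these steps make up the more downhill half, with saddle points at a median of 54%; the other half at 54%: within a point of each other: in this class the two halves do not part; this step is of the more downhill half. Taken class by class, 167 classes computed alike: the classes' saddle points lie at a median of 26% in the third with the most downhill median reaction energies (-107.9 kcal/mol to -35.0 kcal/mol), 39% in the middle third, 51% in the third at the uphill end (-7.8 kcal/mol to +38.4 kcal/mol); this step's class, at -9.5 kcal/mol, belongs to the middle third; for related steps textbooks know this direction, the more downhill the earlier the saddle point, as the Hammond postulate. In 0 of every 100 steps of this step's class the bond that stands in C9-C7's place is further along at the saddle point than the one in C4-O8's, in 100 the other way round; in 0 the two are level or no call can be made; in this step C4-O8 is the further along. Within one point of the median of this step's class: there lie eight of ten or more of its steps, and so much a next step of the class has to allow for. On the same geometries the more reliable ωB97M-V/def2-TZVP gives this step a barrier of 36.0 kcal/mol and a reaction energy of -9.9 kcal/mol.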